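A: The bonds to settle are in `CCC[C:9]([CH-:6][N+:5]#[C:7]C)=[C:8](C)[CH3:10]>>CCC/[C:9](=[CH:6]/[N:5]=[CH:7]/C)[C:8](C)=[CH2:10]`: H10-C7 forms and H10-C10 breaks.

B: Walk me along the chain.

A: C7 carries a methyl group and is triply bonded to N5. N5 is joined to C6, the carbon with the negative formal charge. C6 is joined to C9, which bears the propyl chain, and C9 is double-bonded to C8, which carries C10 and another methyl group.

B: So the hydrogen leaves the methyl carbon C10 and ends up on C7, at the far end of the chain. What else changes in the drawing?

A: C10-C8 rises to a double bond, C8-C9 drops to a single bond, C9-C6 rises to a double bond, and N5-C7 drops from a triple to a double bond. The formal charges on N5 and C6 are gone in the product.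

B: What is the step, as drawn?

A: The step drawn here, read from left to right, is a [1,6] shift of hydrogen from a methyl group, cis to the dipole on the far carbon of the vinyl group, to the nitrile carbon of a C-vinyl nitrile ylide, giving a 2-azatriene.

B: Then the open questions. How high is the climb to the saddle point, and from which starting point is it counted? Does the number stay put when the level of theory changes? What happens to it in a continuum medium? Where does the step end up?

A: Take them in turn. Energies are given in electronic energy at ωB97M-V/def2-TZVP//B3LYP-D3(BJ)/def2-SVP in the gas phase and a barrier is counted from the reactant at its lowest located minimum, unless something else is named.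

B: And the barrier itself?

A: The calculation arrives at a barrier that comes to 15.7 kcal/mol above the reactant at its lowest located minimum, in electronic energy at ωB97M-V/def2-TZVP//B3LYP-D3(BJ)/def2-SVP in the gas phase.

B: The path has a minimum of its own at the reactant end. What does the count from there give?

A: The same saddle point carries a barrier that comes to 14.1 kcal/mol above the minimum at the reactant end of the path, in electronic energy at ωB97M-V/def2-TZVP//B3LYP-D3(BJ)/def2-SVP in the gas phase.

B: Now keep the structures and change the level. What comes out?

A: Level after level on the same structures (the saddle point and the minima on both sides, from B3LYP-D3(BJ)/def2-SVP), the barrier in electronic energy above the reactant at its lowest located minimum in the gas phase reads 13.1 kcal/mol at B3LYP-D3(BJ)/def2-SVP, 14.1 kcal/mol at B3LYP/6-31G(d), 15.0 kcal/mol at M06-2X/6-31G(d) and 15.7 kcal/mol at ωB97M-V/def2-TZVP.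

B: Set each against the level of the geometry itself. What about the first comparison?

A: In electronic energy in the gas phase, the change from B3LYP-D3(BJ)/def2-SVP to B3LYP/6-31G(d)//B3LYP-D3(BJ)/def2-SVP moves the barrier, counted from the reactant at its lowest located minimum, by 1.0 kcal/mol: the two values count as about the same.

B: And the other functional on that basis set?

A: In electronic energy in the gas phase, the change from B3LYP-D3(BJ)/def2-SVP to M06-2X/6-31G(d)//B3LYP-D3(BJ)/def2-SVP raises the barrier, counted from the reactant at its lowest located minimum, by 1.9 kcal/mol.

B: Last, the continuum media. Which way does the barrier go?

A: The barrier, counted from the reactant at its lowest located minimum, rises by 1.7 kcal/mol on the way from the gas phase into the SMD (solvation model based on density) continuum model of acetonitrile, at B3LYP-D3(BJ)/def2-SVP, in electronic energy. Next, the barrier, counted from the reactant at its lowest located minimum, rises by 1.2 kcal/mol on the way from the gas phase into the SMD (solvation model based on density) continuum model of toluene, at B3LYP-D3(BJ)/def2-SVP, in electronic energy. In the remaining case, the barrier, counted from the reactant at its lowest located minimum, moves by 0.6 kcal/mol on the way from the gas phase into a conductor-like polarizable continuum model of toluene, at B3LYP-D3(BJ)/def2-SVP, in electronic energy: the two values count as about the same.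

B: Where does the step lead?

A: The path shows a -17.8 kcal/mol reaction energy between the minima at the two ends of the path, in electronic energy at B3LYP-D3(BJ)/def2-SVP in the gas phase. The step has a -23.4 kcal/mol reaction energy between the minima at the two ends of the path, in electronic energy at ωB97M-V/def2-TZVP//B3LYP-D3(BJ)/def2-SVP in the gas phase.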